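`CC(=O)[N-:6]/[N+:5](C)=[N:9]/C.C[C:3](C)=[CH2:7]>>CC(=O)[N:6]1[N:5](C)[N:9](C)[CH2:7][C:3]1(C)C`

`C/[N:9]=[N+:5](\C)[N-:6]C(=O)C(F)(F)F.C[C:3](C)=[CH2:7]>>C[N:9]1[N:5](C)[N:6](C(=O)C(F)(F)F)[C:3](C)(C)[CH2:7]1`

As drawn, from left to right, either reaction is a 1,3-dipolar cycloaddition of an azimine to an alkene.

In the acetyl member and the trifluoroacetyl member alike, the alkene is isobutene: C3 carries two methyl groups, C7 is the terminal methylene carbon, and C7-C3 is the double bond. The azimine has the same frame in both members as well, a chain of three nitrogen atoms, N9, N5 and N6. N9 carries a methyl group and is drawn with a double bond to N5; N5 carries a second methyl group and the formal positive charge; N6 carries the formal negative charge and an acyl group. Both reactions join the two ends of this chain to the two alkene carbons: N9-C7 forms and N6-C3 forms. No bond is drawn as breaking. As drawn, N9-N5 drops to a single bond and C7-C3 drops to a single bond. The one change between the members is the group on N6: an acetyl group in the acetyl member, a trifluoroacetyl group in the trifluoroacetyl member. Its carbonyl carbon is bonded directly to N6, an atom that gains a new bond, and three fluorine atoms take the place of the three hydrogen atoms on the carbon next to that carbonyl carbon. Each product is a saturated five-membered ring of N6, N5, N9, C7 and C3, a triazolidine without formal charges, with the acyl group on N6, one methyl group each on N5 and N9, and two methyl groups on C3.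

The energies at both levels rest on the geometries optimised at B3LYP-D3(BJ)/def2-SVP; either member's barrier starts from the separated molecules; no lower barrier is named where the two lie within 1.0 kcal/mol; every barrier below is an electronic energy in the gas phase.

At B3LYP-D3(BJ)/def2-SVP, the acetyl member has a barrier of 8.3 kcal/mol and the trifluoroacetyl member one of 7.0 kcal/mol: the trifluoroacetyl member has the lower barrier, by 1.3 kcal/mol.

At B3LYP-D3(BJ)/def2-TZVP one finds a barrier of 14.2 kcal/mol for the acetyl member and of 13.7 kcal/mol for the trifluoroacetyl member; at 0.5 kcal/mol apart the two are too close to call.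

Between B3LYP-D3(BJ)/def2-SVP and B3LYP-D3(BJ)/def2-TZVP the two barriers move by +5.9 kcal/mol (the acetyl member) and +6.7 kcal/mol (the trifluoroacetyl member): the gap (the trifluoroacetyl member's barrier less the acetyl member's) goes from -1.3 kcal/mol to -0.5 kcal/mol and so moves by 0.8 kcal/mol.

Across 189 counted pairs of 162 reactions in this class, the same change of level moves a barrier by 6.3 kcal/mol in the median and a pair's gap by 0.7 kcal/mol, sizes without sign; eight of ten gaps move by 1.3 kcal/mol or less; 117 of the pairs have a gap that is called at B3LYP-D3(BJ)/def2-SVP: at B3LYP-D3(BJ)/def2-TZVP the order is kept in 86 of these, turned round in none and too close to call in 31; this pair is among those counted.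

Turning to a further pair of the class, the estimate of the gap at B3LYP-D3(BJ)/def2-TZVP is the gap at B3LYP-D3(BJ)/def2-SVP, to within 1.3 kcal/mol in eight cases of ten; the barriers themselves move at least twice as far: 6.3 kcal/mol in the median against 0.7 kcal/mol; these numbers are on the change of level alone, not on how true either level is.

This pair's gap moves by 0.8 kcal/mol, within the allowance of 1.3 kcal/mol; the order of the two is called at B3LYP-D3(BJ)/def2-SVP and too close to call at B3LYP-D3(BJ)/def2-TZVP.

How often such an estimate holds was counted on some computed cases of the class; for further cases it may hold less often.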